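Bonds to make and break, read off `n1c(oc(c1CCOc1ncc(C[C@@H](C(C)(C)C)[C:8]([O-:7])=O)cc1)C)-c1ccccc1.[CH2:6](C=C)[Br:3]>>C(c1nc(-c2ccccc2)oc1C)COc1ccc(cn1)C[C@H]([C:8]([O:7][CH2:6]C=C)=O)C(C)(C)C.[Br-:3]`: O7-C6 forms, C6-Br3 breaks. As drawn, the step is a halide displacement at carbon by a carboxylate.

Now the neighbours. O7 bears the minus sign as drawn and sits on C8. C8 also carries the carbonyl oxygen, which has no label, and the stereocentre with the tert-butyl group. Careful here: O7 is the oxygen that is bonded to C6 in the product, and the carbonyl oxygen takes no part in the drawn bond changes. C6 is a methylene carbon bonded to Br3 and to the vinyl group. Further out lie the pyridine ring, the ether link, the oxazole and its phenyl group, and none of their bonds changes as drawn. In the product, O7 joins C8 to C6 as part of the ester group, and bromide is the anion.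

Open questions for the saddle point: how long are the two changing bonds, and how straight is the line of O7, C6 and Br3?

For reference, the calculation yields a C6-Br3 distance of 1.98 Å at the start of the path. The saddle point shows 2.08 Å for O7-C6 and 2.44 Å for C6-Br3 in the transition state. The product side has O7-C6 of length 1.44 Å at the product end of the path. The three atoms make an angle O7-C6-Br3 of 167° at the saddle.

Note to self: Wiberg bond orders and charges were computed with GFN2-xTB.

How far has each bond changed at the saddle point? The structure has an O7-C6 bond order of 0.28 at the transition state and a C6-Br3 bond order of 0.49. And the carbon-oxygen bond inside the carboxylate group? There the calculation gives a C8-O7 bond order of 1.40.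

Which partner gives charge to which? The substrate has given up charge at the saddle point. On the other side, the allyl bromide has taken up charge at the saddle point.

Last question: how high is the climb?

Gas-phase free energy (low modes treated after Grimme, 298 K, 1 atm) is meant, measured from the complex of both partners, save where noted. Both energies and geometries were taken from a neural network potential, OrbMol v2.

For this step, the calculation yields a 15.1 kcal/mol barrier. One initial conformer underlies the barrier. The potential was built to copy ωB97M-V/def2-TZVPD.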